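`CC(=O)c1ccc([C:4](=[CH2:5])[N-:9][N+:7]#[C:1]C)cc1`

Which bonds have to be made and broken among C1, C4, C5, N7 and N9 can be read from the labelled reaction `CC(=O)c1ccc([C:4](=[CH2:5])[N-:9][N+:7]#[C:1]C)cc1>>CC(=O)c1ccc([C:4]2=[N:9][N:7]=[C:1](C)[CH2:5]2)cc1`. The step drawn here, read from left to right, is a 1,5-electrocyclisation of an N-vinyl nitrile imine. The new bond is C1-C5, and it is the one bond that forms; no bond breaks, and every pair of atoms bonded in the reactant remains bonded in the product. The reactant `[CH2:5]=[C:4]([N-:9][N+:7]#[C:1]C)c1ccc(C(C)=O)cc1` is a neutral molecule with two formal charges, and its reacting atoms form an open chain. The methylene carbon C5 is double-bonded to C4, and C4 is single-bonded to N9, which bears the formal negative charge. N9 is single-bonded to N7, which bears the formal positive charge, and N7 is triple-bonded to C1. The product `CC(=O)c1ccc([C:4]2=[N:9][N:7]=[C:1](C)[CH2:5]2)cc1` carries no formal charges and contains a new five-membered ring made up of C4, N9, N7, C1 and C5, with the two nitrogens adjacent. In this ring, C4-C5 drops to a single bond, N9-C4 rises to a double bond, and C1-N7, drawn as a triple bond in the reactant, is drawn as a double bond. C5 bears two hydrogens on both sides of the step. C1 carries a methyl group. C4 carries a benzene ring, and the para position of that ring bears an acetyl group. Each reaction energy is taken between the reactant and the product, each at its lowest located minimum; both levels are run on one set of geometries, from B3LYP-D3(BJ)/def2-SVP; electronic energies in the gas phase are used throughout. The reaction energy of this step is -46.1 kcal/mol at M06-2X/def2-TZVP, -51.7 kcal/mol at ωB97M-V/def2-TZVP, a shift of -5.6 kcal/mol. For this class (133 counted steps), the median shift is -5.8 kcal/mol, with eight of ten between -6.5 kcal/mol and -5.1 kcal/mol; this step is among those counted and lies inside that span. For a further step in this class, the reaction energy at ωB97M-V/def2-TZVP is estimated as the one at M06-2X/def2-TZVP less 5.8 kcal/mol, allowing 0.7 kcal/mol, that span's farthest reach from its median; the margin is on the shift between the two levels alone, not on how accurate either level is. On this step: -46.1 kcal/mol less 5.8 kcal/mol gives -51.9 kcal/mol, where ωB97M-V/def2-TZVP gives -51.7 kcal/mol; the difference, 0.2 kcal/mol, is inside the margin.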